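`CC(C)(C)[C:8]#[N+:9][N-:2]C.Cl[C:7]#[CH:4]`

Two bonds have to be made in this case, C8-C7 and N2-C4, and as drawn none has to be broken. The partners are `CC(C)(C)[C:8]#[N+:9][N-:2]C` and `Cl[C:7]#[CH:4]`. In the former, C8 bears the tert-butyl group and is drawn with a triple bond to N9, which carries a formal positive charge; N2, next to N9, bears a methyl group and a formal negative charge. In the latter, C7 bears the chlorine atom and C4 the hydrogen atom, and the two carbons are drawn with a triple bond between them. The product is `CC(C)(C)[c:8]1[n:9][n:2](C)[cH:4][c:7]1Cl`, a five-membered ring made up of C8, N9, N2, C4 and C7. The drawn connectivity fixes which end meets which: the carbon with the tert-butyl group is joined to the carbon with the chlorine, and the nitrogen with the methyl group is joined to the carbon with the hydrogen. Within each partner, a multiple bond gives up order as the ring closes, namely C8-N9 and C7-C4.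

The drawings leave several matters open. Does the ring close in a single passage or through an intermediate? Where on the path does the transition state lie, and how high is it? How do the two new bonds stand relative to each other at that point?

Some conventions are needed to treat these questions. On the energies, what follows is electronic energy at B3LYP-D3(BJ)/def2-SVP in the gas phase wherever nothing else is named, with each barrier counted from the complex of the two partners. On the electronic descriptors, by bond order is meant the Wiberg bond order in the IAO basis, by charge the IAO charge.

The shape of the profile comes first, and here the path has a single stage. The place of the saddle point is the next matter: the transition state lies at 18% of the stretch of the path in which the bonds change. What deserves attention there is the pair of distances between the termini of the two partners, and the bond order that each contact has acquired: at 18% of the stretch of the path in which the bonds change the electronic energy at B3LYP-D3(BJ)/def2-SVP in the gas phase is 10.1 kcal/mol above the complex of the two partners, with C8-C7 at 2.42 Å (bond order 0.20), N2-C4 at 2.41 Å (0.19). On the relative standing of the two contacts, the computed bond orders say that at the transition state, C8-C7 and N2-C4 are about equally far along. On its position, judged by how far the bond changes have come, the transition state is early.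

Beyond the saddle point, the quantities to follow remain the two lengths and their bond orders, now read against the values proper to single bonds within a ring, and the energy relative to the same zero. One further location on the product side serves this purpose: at 76% of the stretch of the path in which the bonds change the electronic energy at B3LYP-D3(BJ)/def2-SVP in the gas phase is 60.6 kcal/mol below the complex of the two partners, with C8-C7 at 1.64 Å (bond order 1.03), N2-C4 at 1.68 Å (0.97). The midpoints of the two changes lie between the two locations quoted. In the calculation, C8-C7 is half changed at 47% of the stretch of the path in which the bonds change, and N2-C4 is half changed at 51% of that stretch.

There remains the height of the barrier, and the question of how it depends on the method used for the energy. The path's own level yields a 10.1 kcal/mol barrier in electronic energy above the complex of the two partners at B3LYP-D3(BJ)/def2-SVP in the gas phase. A single-point evaluation on the same geometries returns a 12.2 kcal/mol barrier in electronic energy above the complex of the two partners at ωB97M-V/def2-TZVP//B3LYP-D3(BJ)/def2-SVP in the gas phase.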